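The forecaster could see two drawn reactants, two drawn products, and the list of bonds that change; no geometry and no energy of any kind came with them. The reactants are `C[C:7](=N)[CH3:6]` and `C=C(C)[NH:5]N`. The products are `[H]/N=[CH:7]\C` and `C=C(C)[N@@H+:5](N)[CH2-:6]`. Reading the drawings side by side, N5-C6 forms and C7-H6 forms, while C6-H6 breaks and C6-C7 breaks. In the reactant C6 is a methyl carbon on the imine carbon C7. In the product C6 is drawn as a negatively charged methylene carbon on a positively charged N5, and C7 carries the former H6.

From these structures the forecaster reasoned that nothing would make the step easy. It reasoned that the methyl carbon should be a poor site for attack by nitrogen. The forecaster judged the carbon-carbon bond to be strong and unpolarised. It thought that the imine carbon would take up a hydrogen only reluctantly, since the imine nitrogen would carry no extra proton. The forecaster argued that the lone pair on the attacking nitrogen would be partly spread into the neighbouring vinyl group, and that this would weaken it as a nucleophile. The forecaster pictured the charge-separated product as costly, with no solvent expected to help it. For these reasons it expected a very large barrier. The forecaster concluded that the transition state would be late. It expected the old bond from carbon to hydrogen to be stretched beyond its normal length, and it expected the new bond to hydrogen to be short by comparison.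

Bond orders (Wiberg, IAO basis) and IAO charges are ours, at B3LYP-D3(BJ)/def2-SVP on the geometries of the RGD1 data set. The saddle point and the energies are that set's own: electronic energies at B3LYP-D3/TZVP in the gas phase, each side as the set optimised it, each molecule on its own. The set assigned the saddle point to this reaction with a trained classifier, and it reports no path followed from it at a DFT level.

Take the hydrogen as the opening question, as it sits between two carbons. The optimised saddle point has C7-H6 at 1.23 Å at the transition state. On that new contact, the forecast of 1.28 Å for C7-H6 was 0.05 Å too long, which counts as a hit. The other side of the same hydrogen shows C6-H6 at 1.36 Å. The forecast of 1.42 Å for C6-H6 was 0.06 Å too long, which counts as a hit. Setting the two distances against each other: C6-H6 at the transition state, 1.36 Å, is longer than C7-H6, 1.23 Å.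

The heavy atoms come next. Around C6 the same structure has C6-C7 at 2.34 Å at the transition state and N5-C6 at 2.33 Å. In bond orders, the bond order of C7-H6 at the transition state, 0.53, is larger than that of N5-C6, 0.20, and the bond order of C6-C7 at the transition state, 0.34, is smaller than that of C6-H6, 0.41.

How far has each bond come? For the two bonds to hydrogen, C7-H6 stands at 58% of its change in bond order at the transition state, and C6-H6 stands at 57% of its change in bond order. For the two bonds of C6 to its heavy neighbours, C6-C7 stands at 66% of its change in bond order, and N5-C6 stands at 22% of its change in bond order. At the transition state, N5-C6 is less advanced than C6-C7. Over the whole set, the four forming and breaking bonds have made 51% of their change in bond order on average at the transition state. As to where the saddle point stands between the two sides, the blind forecast that the transition state would be late does not hold: the transition state is central.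

That leaves the energies. The calculation gives a 74.6 kcal/mol reaction energy. For the way back there is a reverse barrier above the separate products that comes to 19.0 kcal/mol. In the forward direction the data set has a barrier of 93.6 kcal/mol above the separate reactants. Against that figure, the blind forecast of 78.0 kcal/mol for the barrier was 15.6 kcal/mol too low.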